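Which bonds have to be made and broken in `C[C:6](C)=[S+:9][O-:5].C[C:7]#[C:4]C(F)F>>C[C:6]1(C)[S:9][O:5][C:4](C(F)F)=[C:7]1C`? C6-C7 and O5-C4 are the two new bonds. No bond is cut through as drawn: C6-S9 drops to a single bond, and C7-C4 drops from a triple to a double bond. S9-O5 is drawn single on both sides.

What does each partner bring to these bonds? One partner is an open chain of three atoms, C6, S9 and O5. C6 carries two methyl groups and is doubly bonded to S9. S9 bears a formal positive charge and O5 a formal negative charge. The chain thus has C6 at one end and O5 at the other, with S9 between them. The other partner is an alkyne. Its carbon C7 carries a methyl group, and its carbon C4 carries a difluoromethyl group.

Which end meets which alkyne carbon? The labels settle that. C6, with its two methyl groups, joins C7, the alkyne carbon with the methyl group. O5 joins C4, the alkyne carbon with the difluoromethyl group.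

What comes out of it? The product has a five-membered ring, running C6, S9, O5, C4, C7 and back to C6. C6 is now a saturated carbon that is bonded to S9 and C7 and still carries both methyl groups. C7 and C4 are joined by the ring's double bond, each with its original substituent. The formal charges on S9 and O5 are gone.

What shape do the reacting atoms take on the way there? At the saddle point they form a ring of five atoms, and both new bonds belong to this same step.

How high is the barrier of this step?

Each number in a solvent rests on single points at the gas-phase geometries, in electronic energy at B3LYP-D3(BJ)/def2-SVP, and is set against the gas phase; the barrier is counted from the complex of the two partners; up to 0.5 kcal/mol counts as about the same. The calculation finds a barrier of 23.8 kcal/mol in the gas phase.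

The conductor-like model raises the barrier by 1.1 kcal/mol in acetonitrile and raises it by 0.6 kcal/mol in toluene. SMD raises the barrier by 0.9 kcal/mol in acetonitrile and raises it by 0.7 kcal/mol in toluene. The conductor-like model and SMD lie within 0.5 kcal/mol of each other in the barrier, for each solvent.

The charges are IAO charges. The labelled atoms are C6, S9 and O5 of the three-atom chain and C7 and C4 of the alkyne, where C6-C7 and O5-C4 form, C6-S9 drops to a single bond and C7-C4 drops to a double bond. The labelled atoms bear 0.43 e less charge, whatever its sign, at the transition state than at the reactant end of the path. Of every 100 steps computed alike whose labelled atoms bear over 0.10 e less charge, signs aside, at the transition state, acetonitrile in the conductor-like model lowers the barrier in 31, leaves it about the same in 36 and raises it in 33: this step is one of the 33 with the higher barrier; in SMD acetonitrile raises this step's barrier.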